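`C[N+:8](C)([CH2-:7])[CH2:2][CH3:3]`

What does a cyano group in place of a hydrogen on C3 do to the barrier and the transition state of this elimination?

The hydrogen member is drawn as `C[N+:8](C)([CH2-:7])[CH2:2][CH3:3]>>C[N:8](C)[CH3:7].[CH2:2]=[CH2:3]`, and the cyano member as `C[N+:8](C)([CH2-:7])[CH2:2][CH2:3]C#N>>C[N:8](C)[CH3:7].N#C[CH:3]=[CH2:2]`. In both, C7 is a methylene carbon with a formal negative charge, bonded to N8, which has a formal positive charge and carries two methyl groups as well. N8 also holds C2, C2 is bonded to C3, and C3 holds H3. H3-C7 forms, H3-C3 breaks and C2-N8 breaks, while C3-C2 rises to a double bond. The products are the amine `CN(C)C` and an alkene, `[CH2:2]=[CH2:3]` or `[CH2:2]=[CH:3]C#N`. The one change is on a reacting atom: the cyano group sits directly on C3, which gives up H3 and becomes one end of the new double bond.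

The forecaster reasoned that the cyano group would stabilize the negative charge building on C3 as H3 moved to C7. It reasoned that the conjugated cyano group would also stabilize the developing double bond between C2 and C3. The forecaster expected both effects to give the cyano member the lower barrier. It judged that a hydrogen on C3 would offer none of this. The forecaster argued that acidification by the cyano group would be among the strongest substituent effects. It assumed that a small stabilization of the reactant would offset this slightly.

The level is ωB97M-V/def2-TZVP//B3LYP-D3(BJ)/def2-SVP in the gas phase and the energies are given in electronic energy, unless something else is named; a barrier is counted from the reactant at its lowest located minimum. The blind forecast that the cyano member would have the lower barrier holds: the barrier in electronic energy above the reactant at its lowest located minimum at ωB97M-V/def2-TZVP//B3LYP-D3(BJ)/def2-SVP in the gas phase for the cyano member, 9.3 kcal/mol, is lower than that for the hydrogen member, 16.6 kcal/mol. As for the size of the gap, the blind forecast of 7.0 kcal/mol for the gap by which the cyano member would lie below the other, both barriers taken in electronic energy above the reactant at its lowest located minimum at ωB97M-V/def2-TZVP//B3LYP-D3(BJ)/def2-SVP in the gas phase, came out 0.3 kcal/mol too small, which counts as a hit. In the calculation, the barrier in electronic energy above the reactant at its lowest located minimum at ωB97M-V/def2-TZVP//B3LYP-D3(BJ)/def2-SVP in the gas phase of the cyano member lies 7.3 kcal/mol below that of the hydrogen member. Beside this stands a second pair of barriers: the barrier in electronic energy above the reactant at its lowest located minimum at B3LYP-D3(BJ)/def2-SVP in the gas phase for the cyano member, 2.9 kcal/mol, is lower than that for the hydrogen member, 6.7 kcal/mol.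

Now the transition states, one bond at a time. The cyano group stands on C3. The bonds to ask about next are H3-C3 and H3-C7, the two that meet at H3. H3-C3 at the transition state of the hydrogen member, 1.13 Å, is shorter than H3-C7, 2.18 Å, and H3-C3 at the transition state of the cyano member, 1.13 Å, is shorter than H3-C7, 2.16 Å. The two members are about the same in the H3-C7 distance and the H3-C3 distance, all at the transition state.

C2-N8 comes next; it joins N8 to the neighbour of C3. C2-N8 at the transition state of the hydrogen member, 1.98 Å, is longer than that bond at the transition state of the cyano member, 1.82 Å.

How far have the three bonds come? The bond orders are of Wiberg's kind, in the IAO basis, at B3LYP-D3(BJ)/def2-SVP. The three forming and breaking bonds have made 21% of their change in bond order on average at the transition state of the hydrogen member, and the three forming and breaking bonds have made 16% of their change in bond order on average at the transition state of the cyano member. The transition state is early in both members. Bond by bond, at the transition state of the hydrogen member, H3-C3 and H3-C7 are about equally far along, and C2-N8 is further along than H3-C3 at the transition state of the hydrogen member. At the transition state of the cyano member, H3-C3 and H3-C7 are about equally far along, and C2-N8 is further along than H3-C3 at the transition state of the cyano member.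

How evenly do the bonds change? The synchronicity at the transition state of the hydrogen member, 0.38, is smaller than that at the transition state of the cyano member, 0.44. The step ends at the separate products. The reaction energy in electronic energy between the separate, relaxed molecules of the two sides at ωB97M-V/def2-TZVP//B3LYP-D3(BJ)/def2-SVP in the gas phase for the hydrogen member, -34.8 kcal/mol, is higher than that for the cyano member, -37.5 kcal/mol.

Does the barrier go along with the C2-N8 distance at the transition state?

In this pair the lower barrier in electronic energy above the reactant at its lowest located minimum at ωB97M-V/def2-TZVP//B3LYP-D3(BJ)/def2-SVP in the gas phase goes with the shorter C2-N8 distance at the transition state.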